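Which way round does a chlorine-bearing diene add to an alkyne with a cyano group, and how high is the barrier each way?

Good question; let us take it slowly and begin with the drawings. The diene is `Cl[C:3]([CH:7]=[CH2:8])=[CH2:4]`. Its chlorine sits on the inner carbon C3, and C3 is bonded directly to the methylene end C4. The other inner carbon, C7, carries the methylene end C8, and C8 has no chlorine-bearing neighbour. The alkyne is `N#C[C:1]#[CH:6]`. Its two reacting carbons differ at a glance: C1 bears the cyano group and C6 bears a hydrogen.

Two diene ends can meet two alkyne ends in two ways, and each way makes two new carbon-carbon bonds and closes a six-membered ring. On the para path, `Cl[C:3]([CH:7]=[CH2:8])=[CH2:4].N#C[C:1]#[CH:6]>>N#C[C:1]1=[CH:6][CH2:4][C:3](Cl)=[CH:7][CH2:8]1`, C8-C1 and C4-C6 form. The product `N#CC1=CCC(Cl)=CC1` has two ring atoms on either side between the carbon with the chlorine and the carbon with the cyano group. On the meta path, `Cl[C:3]([CH:7]=[CH2:8])=[CH2:4].N#C[C:1]#[CH:6]>>N#C[C:1]1=[CH:6][CH2:8][CH:7]=[C:3](Cl)[CH2:4]1`, C8-C6 and C4-C1 form. In the product `N#C[C:1]1=[CH:6][CH2:8][CH:7]=[C:3](Cl)[CH2:4]1`, C4 alone stands between those two carbons. On both paths, C7-C3 rises to a double bond, C8-C7 and C3-C4 drop to single bonds, and C1-C6 drops to a double bond.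

What might one foresee from the structures alone? The forecaster reasoned that the cyano group would pull density away from C6 and make it the most electrophilic alkyne carbon. It reasoned that the lone pair of the chlorine on C3 would push nucleophilic character onto C4. The forecaster argued that the para path would pair these two ends, while the meta path would pair C4 with C1 in an ill-suited way. The forecaster expected that the para path would have the lower barrier.

From here on, unless the sentence names something else, read every energy as electronic energy at ωB97M-V/def2-TZVP on geometries from B3LYP-D3(BJ)/def2-SVP in the gas phase and every barrier as measured from the separated molecules. The blind forecast that the para path would have the lower barrier does not hold: the barrier in electronic energy above the separated molecules at ωB97M-V/def2-TZVP//B3LYP-D3(BJ)/def2-SVP in the gas phase on the para path, 20.0 kcal/mol, and that on the meta path, 20.5 kcal/mol, are about the same.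

Now follow each path to its transition state, where the reacting atoms form a ring of six atoms. On the para path, the optimised structure has lengths of 2.58 Å for C8-C1 and 2.10 Å for C4-C6 at the para transition state. To say how far each bond has come we need bond orders, and the bond orders are of Wiberg's kind, in the IAO basis, at B3LYP-D3(BJ)/def2-SVP. C8-C1 stands at 18% of its change in bond order at the para transition state, and C4-C6 stands at 38% of its change in bond order.

Turning to the meta path, the optimised structure has lengths of 2.15 Å for C8-C6 and 2.49 Å for C4-C1 at the meta transition state. C8-C6 stands at 34% of its change in bond order, and C4-C1 stands at 21% of its change in bond order.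

Set the two barriers side by side, and the barrier in electronic energy above the separated molecules at ωB97M-V/def2-TZVP//B3LYP-D3(BJ)/def2-SVP in the gas phase of the meta path and that of the para path lie 0.5 kcal/mol apart, which counts as about the same. The para path and the meta path lie too close to name a winner.

Where do the saddle points stand along their paths? The transition state is early in both paths. Looking at the two new bonds of the para path, C4-C6 is further along than C8-C1 at the para transition state.

The products offer a comparison of their own: the reaction energy in electronic energy between the separate, relaxed molecules of the two sides at ωB97M-V/def2-TZVP//B3LYP-D3(BJ)/def2-SVP in the gas phase on the para path, -68.8 kcal/mol, and that on the meta path, -68.7 kcal/mol, are about the same. A second pair of barriers completes the picture: the barrier in electronic energy above the separated molecules at B3LYP-D3(BJ)/def2-SVP in the gas phase on the para path, 13.7 kcal/mol, is lower than that on the meta path, 14.8 kcal/mol.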